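The reactant `C/[C:6](O)=[C:5](\C)N[C:2](N)=[O:4]` carries a urea unit on an enol. C5 bears a methyl group and the nitrogen that links it to C2. C6, its partner in the double bond, bears a methyl group and a hydroxyl group. C2 is the carbonyl carbon: it holds O4, an amino group and the linking nitrogen.

The product `C[C:6]1(O)[O:4][C:2]2(N)N[C:5]21C` is bicyclic. The C2-C5 bond forms and closes a three-membered ring made of C2, C5 and the linking nitrogen. The C6-O4 bond forms and closes a four-membered ring made of C6, O4, C2 and C5. The two rings share the new bond between C2 and C5. In the drawn structures C6-C5 drops to a single bond, and C2-O4 drops to a single bond as well. The four reacting atoms themselves make up the ring of the transition state.

Three things are open. Where on the path does the transition state lie? How far has each of the two new bonds come there? How high is the barrier?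

Two conventions come before any number. For the energies, the level is B3LYP-D3(BJ)/def2-SVP in the gas phase and the energies are given in electronic energy, unless something else is named; a barrier is counted from the minimum at the reactant end of the path. For the bonds, by bond order is meant the Wiberg bond order in the IAO basis.

Where does the top of the path lie? The calculation finds that the transition state lies at 50% of the stretch of the path in which the bonds change, and judged by how far the bond changes have come, the transition state is central.

What do the two closing contacts look like at that place? The distances to watch are those from C2 to C5 and from C6 to O4, and the calculation gives them as follows: at 50% of the stretch of the path in which the bonds change the electronic energy at B3LYP-D3(BJ)/def2-SVP in the gas phase is 82.6 kcal/mol above the minimum at the reactant end of the path, with C2-C5 at 1.73 Å (bond order 0.49), C6-O4 at 2.00 Å (0.34).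

Is there any resting place between reactant and product? According to the calculation, the path has a single stage.

How high is the barrier, then? For this ring closure the calculation gives an 82.6 kcal/mol barrier in electronic energy above the minimum at the reactant end of the path at B3LYP-D3(BJ)/def2-SVP in the gas phase. On the same geometries, a second functional with its own basis set gives a 79.5 kcal/mol barrier in electronic energy above the minimum at the reactant end of the path at ωB97M-V/def2-TZVP//B3LYP-D3(BJ)/def2-SVP in the gas phase.

When does each new bond pass the midpoint of its own change? The calculation finds that C2-C5 reaches half of its change at 46% of the stretch of the path in which the bonds change. For the other contact, C6-O4 reaches half of its change at 57% of that stretch.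

What remains to look at is the product end of the stretch, where both rings are closing and the same two distances tell how the atoms stand. There the calculation finds that at 95% of the stretch of the path in which the bonds change the electronic energy at B3LYP-D3(BJ)/def2-SVP in the gas phase is 62.1 kcal/mol above the minimum at the reactant end of the path, with C2-C5 at 1.51 Å (bond order 0.84), C6-O4 at 1.62 Å (0.78).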